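Which groups stand at the reacting atoms of `CCOC(C)(C)[C:4]#[CH:2].C[BH:5]C>>CCOC(C)(C)/[CH:4]=[CH:2]/[B:5](C)C`? The alkyne `[CH:2]#[C:4]C(C)(C)OCC` ends in C2, which carries one hydrogen, while C4, the inner alkyne carbon, carries a carbon substituent with two methyl groups and an ethoxy group on it. In the borane `C[BH:5]C`, B5 carries two methyl groups and the hydrogen H5.

The step drawn here, read from left to right, is a hydroboration of an alkyne by a free monomeric borane, boron and hydrogen adding to one side over four centres.

What stands on the right-hand side? One molecule stands there, the alkenylborane `CCOC(C)(C)/C=C/B(C)C`, which holds every atom of both reactants.

Which bonds are new and which are gone? Two bonds form. C2-B5 forms, joining boron to the terminal carbon, and C4-H5 forms, placing the hydrogen from boron on the inner carbon. One bond breaks: B5-H5 is lost. C2-C4 is drawn triple on the left and double on the right.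

How does the product stand around its double bond? As drawn, B5 on C2 and the carbon substituent on C4 stand trans across C2-C4, and B5 and H5 stand cis. In the product, B5 is bonded to C2 and to its two methyl groups, and it carries no hydrogen.

A reaction energy here is the product side's energy less the reactant side's, taken between the separate, relaxed molecules of the two sides; the geometries, the harmonic frequencies and the energies all come from one level, B3LYP-D3(BJ)/def2-SVP in the gas phase; the class is one in which two molecules become one.

The electronic reaction energy of this step, -55.3 kcal/mol, becomes -50.9 kcal/mol with zero-point energy: the correction amounts to +4.4 kcal/mol.

Joining two molecules into one turns part of their free motion into vibrations; each vibration holds zero-point energy even at absolute zero, and the product side carries more of that energy.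

Over all 22,029 computed steps in which two molecules become one, whatever their class, none larger than 28 non-hydrogen atoms, the correction has a median of +4.5 kcal/mol, and four in five lie between +3.4 kcal/mol and +5.6 kcal/mol; without a class to go by, the estimate is the electronic reaction energy plus 4.5 kcal/mol, give or take 1.1 kcal/mol. That margin comes from the classes counted, most of them cycloadditions, and holds less often outside them.

+4.4 kcal/mol is the median correction of 104 counted steps of this one class; four in five of them lie from +3.8 kcal/mol to +4.6 kcal/mol; the step told here stands inside that range.

To estimate the reaction energy with zero-point energy of a further step of this class, add 4.4 kcal/mol to its electronic reaction energy and allow 0.6 kcal/mol, that range's farthest reach from its median; the margins told here describe the correction's spread, not the reaction energy's accuracy.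

Here the rule by the count of molecules yields -50.8 kcal/mol and the calculation -50.9 kcal/mol: a gap of 0.1 kcal/mol, inside that rule's margin of 1.1 kcal/mol.

The class's rule on this step: -55.3 kcal/mol plus 4.4 kcal/mol gives -50.9 kcal/mol, which is the computed value to the tenth; here the class's rule comes nearer.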